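Look at the groups on the reacting atoms in `F[C:2]([CH:3]=[CH2:6])=[CH2:5].N#C[C:7]#[CH:8]>>N#C[C:7]1=[CH:8][CH2:6][CH:3]=[C:2](F)[CH2:5]1`: a cyano group sits on C7, C8 carries one hydrogen, and a fluorine sits on C2, next to the methylene end C5, while the other methylene end, C6, has C3 beside it. As drawn, from left to right, this step is a Diels-Alder reaction with an alkyne as the dienophile. What do you have on each side? On the left, `[CH2:6]=[CH:3][C:2](=[CH2:5])F` is a chain of four carbons with two double bonds, and `[CH:8]#[C:7]C#N` is an alkyne with its triple bond between C7 and C8. On the right, `N#C[C:7]1=[CH:8][CH2:6][CH:3]=[C:2](F)[CH2:5]1` is a six-membered ring. Which bonds are new? C6-C8 and C5-C7 form, and they close the ring. Which are gone? No bond breaks: C2-C5 drops to a single bond, C6-C3 drops to a single bond, and C8-C7 drops to a double bond, while C3-C2 rises to a double bond. All energies are electronic energies in the gas phase; the two levels differ in how the energy is computed, not in the structures: the geometries are those of B3LYP-D3(BJ)/def2-SVP; by reaction energy is meant the difference between the separate, relaxed molecules of the two sides. From B3LYP/def2-SVP to B3LYP-D3(BJ)/def2-SVP this step's reaction energy goes from -61.7 kcal/mol to -67.7 kcal/mol; that is a shift of -6.0 kcal/mol. In this class, with 393 steps counted, shifts run from -11.8 kcal/mol to -7.0 kcal/mol in eight cases of ten, with a median of -9.3 kcal/mol; this step, not one of those counted, lies over that span. With a further step of this class in hand, the class's rule gives that step's reaction energy at B3LYP-D3(BJ)/def2-SVP as the one at B3LYP/def2-SVP less 9.3 kcal/mol, give or take 2.5 kcal/mol (how far that span reaches from its median); what the margin covers is the shift's spread among the counted steps, not the error of either level. For this step the rule yields -61.7 kcal/mol less 9.3 kcal/mol, that is -71.0 kcal/mol, against -67.7 kcal/mol at B3LYP-D3(BJ)/def2-SVP, 3.3 kcal/mol away, outside the margin; the rule aside, 6.0 kcal/mol separates the value at B3LYP/def2-SVP from the value at B3LYP-D3(BJ)/def2-SVP.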